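`Fc1ccccc1[C:8]#[N+:7][S-:5].COC[C:1]#[CH:9]>>COC[c:1]1[s:5][n:7][c:8](-c2ccccc2F)[cH:9]1`

`Fc1ccccc1[C:8]#[N+:7][S-:5].C1CC1[C:1]#[CH:9]>>Fc1ccccc1-[c:8]1[n:7][s:5][c:1](C2CC2)[cH:9]1`

The two reactions shown share their class: either one, taken from left to right as drawn, is a 1,3-dipolar cycloaddition of a nitrile sulfide to an alkyne.

The single change between the two structures is the group on C1: the methoxymethyl member carries a methoxymethyl group there, the cyclopropyl member a cyclopropyl group. Two molecules stand on the left-hand side of each reaction. One is the same nitrile sulfide in both members, with S5 bonded to N7 and N7 bonded to C8, a formal negative charge on S5 and a formal positive charge on N7. C8 bears a phenyl ring with a fluorine atom on the ring carbon next to the point of attachment. The other molecule is a terminal alkyne, with a hydrogen atom on C9. The right-hand side of each reaction is one molecule containing a new five-membered ring. This ring runs through S5, N7, C8, C9 and C1, and the drawing places no formal charge on it. Two bonds are new on the right-hand side, C8-C9 and S5-C1. No bond is gone as drawn: C8-N7 and C9-C1, triple bonds on the left-hand side, are ring bonds on the right-hand side. In the methoxymethyl member, the methylene carbon of the group is bonded to C1; in the cyclopropyl member, a carbon of the cyclopropyl ring is. The group therefore sits directly on an atom whose bonds change, on both sides of each reaction. C1 is an alkyne carbon on the left-hand side and the ring atom between S5 and C9 on the right-hand side.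

Reaction energies are ranked with their signs, the more negative being the lower, and not ranked at 1.0 kcal/mol or less apart; a reaction energy is, for both members, the difference between the separate, relaxed molecules of the two sides, left-hand side subtracted from right-hand side; the four numbers rest on the structures optimised at B3LYP-D3(BJ)/def2-SVP, on which the harmonic frequencies are computed at the same level; neither the level nor the medium changes: each number is a reaction energy at B3LYP-D3(BJ)/def2-SVP in the gas phase; in the free energies the temperature is 298.15 K and each molecule is an ideal gas at 1 atm; a product that is one molecule has less free motion than the two reactants had, and only the free energy counts that loss of entropy.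

For the reaction energy in electronic energy the calculation returns -83.3 kcal/mol for the methoxymethyl member and -81.4 kcal/mol for the cyclopropyl member, so that the methoxymethyl member lies 1.9 kcal/mol lower.

In free energy the reaction energy of the methoxymethyl member is -65.6 kcal/mol and that of the cyclopropyl member -64.1 kcal/mol: the methoxymethyl member is lower in reaction energy by 1.5 kcal/mol.

The difference, the cyclopropyl member's reaction energy less the methoxymethyl member's, is itself a reaction energy: that of a formal exchange, the cyclopropyl member's reaction run forwards and the methoxymethyl member's run backwards.

The shifts from electronic energy to free energy are +17.7 kcal/mol (the methoxymethyl member) and +17.3 kcal/mol (the cyclopropyl member); the difference was +1.9 kcal/mol and becomes +1.5 kcal/mol: a change of 0.4 kcal/mol.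

In this class, where 363 pairs of 281 reactions are counted, the median shift of a reaction energy is 16.9 kcal/mol in size, the median change of a difference 0.3 kcal/mol; eight in ten differences change by 0.8 kcal/mol or less; a lower member is named in electronic energy in 186 pairs; in free energy that member stays lower in 170, gives way in none, and the call is too close in 16; this pair is part of that count.

For one more pair from the class, take the difference as it stands in electronic energy and use that value in free energy: eight pairs out of ten stay within 0.8 kcal/mol; in 170 of the 186 ranked pairs the lower member stays the same; single reaction energies are shifted at least twice as much, 16.9 kcal/mol against 0.3 kcal/mol in the median; whether the harmonic treatment is right in itself, these counts do not say.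

This pair: a change of 0.4 kcal/mol in the difference, within the 0.8 kcal/mol that covers eight pairs in ten; in electronic energy as in free energy, the lower reaction energy belongs to the methoxymethyl member.

How often such an estimate holds was counted on some computed cases of the class; for further cases it may hold less often.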